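Start with the rings: an imidazole and an oxazine are fused along a shared carbon-nitrogen edge, the imidazole carries a nitro group, and a benzene ring hangs apart from them on a side chain. Here is the molecule: `c1[cH:3][c:6]([CH2:4][N:2]([C@H:1]2Cn3cc([N+](=O)[O-])nc3OC2)[C:5]([CH3:7])=[O:8])ccc1OC(F)(F)F`

C1 sits in the oxazine ring and bears N2. N2 has its own three partners: C1, the benzylic carbon C4, and the acetyl carbon C5, which holds O8 and the methyl carbon C7. From C4 the chain runs through C6 into the benzene ring, and a trifluoromethoxy group sits opposite C6 on that ring. No bond forms or breaks: this is a turn about the bond from carbon to nitrogen of a tertiary amide. The part that turns is C5-N2, with the acetyl group on one side and the oxazine ring and the benzyl arm on the other. OrbMol v2 (a neural network potential) provided both geometries and energies.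

Questions for myself before reading anything off. Which neighbour of N2 sits on the side of O8 at each end? Does N2 stay in one plane at the top, or does it fold? What happens to C5-N2 and to C5-O8 along the way? Does the benzyl arm join in? How tall is the barrier, and where does the end form sit against the start?

Shape first. The side of O8 is held by C1 at the start and by C4 at the end. I track this with two torsions, both running across C5-N2. At the start the torsion angle O8-C5-N2-C1 is about 0°, at the saddle point -61°, at the end about -165°. The torsion O8-C5-N2-C4 moves from about 175° through 68° at the saddle to about 0°. At the saddle point both groups on N2 lean toward O8, one on each face of the carbonyl plane.

Now the atoms at the centre of the motion. At the transition state the total of the bond angles around N2 comes to about 335°; it is 360° at the start and 358° at the end. C5-N2 goes from 1.38 Å at the start to 1.46 Å in the transition structure and to 1.38 Å at the end. At the start C5-O8 is 1.22 Å, at the transition state 1.20 Å, at the end 1.21 Å. C5-C7 is 1.51 Å at the start, 1.50 Å in the transition structure and 1.51 Å at the end.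

Then the benzyl arm. C4-C6 turns as well on the way. At the start the torsion angle N2-C4-C6-C3 is about -20°, at the transition state 69°, at the end about 50°.

Energies last. The scale is gas-phase electronic energy, from the starting form, unless noted. The path climbs to a saddle point 14.5 kcal/mol above the start in electronic energy. The path was followed from one initial conformer. Thermal terms bring in 14.2 kcal/mol as the free energy of activation at 298 K (low modes after Grimme). The potential imitates ωB97M-V with def2-TZVPD. Counted from the start, the final form is 2.9 kcal/mol higher in electronic energy. That leaves 11.6 kcal/mol in electronic energy for the reverse step. The free energy of the step at 298 K comes to 3.0 kcal/mol. Only one of the two paths over the top was computed.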